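Bonds to make and break, read by atom label off `CC[N:7]=[N+:3]=[N-:5].COC(=O)CC[C:9]#[CH:1]>>CC[n:7]1[n:3][n:5][cH:1][c:9]1CCC(=O)OC`: N7-C9 and N5-C1 are the two to make, and no bond comes apart as drawn. As drawn, from left to right, this step is a 1,3-dipolar cycloaddition of an azide to an alkyne. The left side has two separate molecules. Ethyl azide carries its ethyl group on N7, and N7-N3 and N3-N5 are both drawn as double bonds, with a formal plus on N3 and a formal minus on N5. The other molecule is a terminal alkyne: C1 carries a hydrogen, C9 carries a chain of two methylene groups ending in a methyl ester, and C9-C1 is a triple bond. The right side has one molecule, a triazole: a five-membered ring of three nitrogens and two carbons, with no formal charges. The new bond N7-C9 joins the nitrogen bearing the ethyl group to the alkyne carbon bearing the ester chain. The new bond N5-C1 joins the end nitrogen, which has no substituent, to the alkyne carbon bearing the hydrogen. C9-C1 is a ring bond of the triazole on the right. The ethyl group and the ester chain stand on neighbouring ring atoms. Each reaction energy is taken between the separate, relaxed molecules of the two sides; the geometries come from B3LYP-D3(BJ)/def2-SVP and stay the same at both levels; the energies are electronic, in the gas phase. From B3LYP/def2-SVP to B3LYP-D3(BJ)/def2-SVP this step's reaction energy goes from -69.7 kcal/mol to -77.2 kcal/mol: the reaction energy shifts by -7.5 kcal/mol. For this class (427 counted steps), the shift has its median at -6.7 kcal/mol; -8.2 kcal/mol to -5.3 kcal/mol holds eight of ten; this step, one of those counted, lies inside that span. As to a further step of the class, the reaction energy at B3LYP-D3(BJ)/def2-SVP is estimated as the one at B3LYP/def2-SVP less 6.7 kcal/mol, give or take 1.5 kcal/mol (how far that span reaches from its median); that margin is on the change of level alone. Worked on this step, -69.7 kcal/mol less 6.7 kcal/mol makes -76.4 kcal/mol; the calculation at B3LYP-D3(BJ)/def2-SVP has -77.2 kcal/mol, a gap of 0.8 kcal/mol, inside the margin.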